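What barrier does the addition of an allyl nitrone to acrolein have, and how far does that barrier differ from one setting to the next?

The groups on and next to the reacting atoms can be read off the drawn reaction, `C=CC[N+:9](=[CH2:8])[O-:2].O=C[CH:5]=[CH2:4]>>C=CC[N:9]1[CH2:8][CH2:4][C@H:5](C=O)[O:2]1`. N9 carries an allyl group, a double bond to the methylene carbon C8, and a bond to O2. N9 bears the formal positive charge and O2 the formal negative one. C8 has two hydrogens besides N9, so that end of the three-atom unit C8, N9, O2 carries hydrogen alone. In acrolein, C4 is a terminal methylene carbon with two hydrogens. Its neighbour C5 carries one hydrogen and the formyl group. The allyl double bond is separated from N9 by one methylene group, and it stands unchanged in the product, as does the formyl group.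

Now the connections, read from the labels. C8 bonds to C4, which joins the two methylene ends, and O2 bonds to C5, so the oxygen comes to sit on the carbon that carries the formyl group. The two molecules become one, with a ring of five atoms that runs N9, C8, C4, C5, O2 and back to N9. In the same step, C8-N9 drops to a single bond and C4-C5 drops to a single bond. The product has no formal charges: N9 is a neutral ring nitrogen that keeps its allyl group, and C5 is a stereocentre bearing O2, C4, the formyl group and one hydrogen. At the saddle point the five reacting atoms form a ring, and the arrangement is endo, with acrolein's carbonyl group s-cis to the reacting C4-C5 double bond.

Energies are electronic, at B3LYP-D3(BJ)/def2-SVP; the barrier is counted from the complex of the two partners; each number in a solvent rests on single points at the gas-phase geometries and is set against the gas phase; 0.5 kcal/mol or less counts as about the same. The calculation gives this addition a barrier of 8.3 kcal/mol in the gas phase. In acetonitrile the conductor-like model lowers the barrier by 0.5 kcal/mol and SMD lowers it by 1.1 kcal/mol: the first counts as about the same as in the gas phase. In toluene the conductor-like model lowers the barrier by 0.3 kcal/mol and SMD lowers it by 0.7 kcal/mol: the first counts as about the same as in the gas phase. In the conductor-like model the barrier comes out about the same in acetonitrile and in toluene: 0.2 kcal/mol apart. By charge is meant the IAO charge. The labelled atoms are C8, N9 and O2 of the nitrone and C4 and C5 of acrolein, and at them C8-C4 and O2-C5 form, and C8-N9 and C4-C5 drop to single bonds. At the transition state the labelled atoms bear 0.23 e less charge, signs aside, than at the reactant end of the path. Of every 100 steps computed alike whose labelled atoms bear over 0.10 e less charge, signs aside, at the transition state, acetonitrile in the conductor-like model lowers the barrier in 31, leaves it about the same in 37 and raises it in 32: this step is one of the 37 with about the same barrier; in SMD acetonitrile lowers this step's barrier.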